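The two paths share their starting structures and their outline of bonding. `[CH2:7]=[N+:6]([O-:8])C1CC1` carries a cyclopropyl group on N6, a positive formal charge on N6 and a negative one on O8, and its methylene carbon C7 is double-bonded to N6. `[CH:3]#[C:9]C` has a triple bond between C9, which bears the methyl group, and the terminal carbon C3. On either path two bonds form, one from C7 and one from O8, each to a different alkyne carbon. C7-N6 drops to a single bond, C9 and C3 stay joined by a double bond in the product, and N6, O8 and C7 end up in a five-membered ring with C9 and C3.

The fork lies in which alkyne carbon goes to which end. On the substituted carbon at carbon path, C7-C9 and O8-C3 are the new bonds: `C1CC1[N+:6](=[CH2:7])[O-:8].C[C:9]#[CH:3]>>C[C:9]1=[CH:3][O:8][N:6](C2CC2)[CH2:7]1`, ending in `C[C:9]1=[CH:3][O:8][N:6](C2CC2)[CH2:7]1`. Here the methyl-bearing ring carbon C9 is bonded to C7, and C3 is bonded to O8. On the substituted carbon at oxygen path, C7-C3 and O8-C9 are the new bonds: `C1CC1[N+:6](=[CH2:7])[O-:8].C[C:9]#[CH:3]>>C[C:9]1=[CH:3][CH2:7][N:6](C2CC2)[O:8]1`, ending in `C[C:9]1=[CH:3][CH2:7][N:6](C2CC2)[O:8]1`. Here the methyl-bearing ring carbon C9 is bonded to O8, and C3 is bonded to C7. How far has each new bond come at the transition state? How high is the barrier on each path? Where do the two transition states differ in charge?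

In each transition state the reacting atoms form a ring of five atoms. For the measures used there, by bond order is meant the Wiberg bond order in the IAO basis, by charge the IAO charge, at B3LYP-D3(BJ)/def2-SVP. Turning to the bonds, C7-C9 has made 37% of its change in bond order at the transition state of the substituted carbon at carbon path, and O8-C3 has made 29% of its change in bond order. For the rival pairing, C7-C3 has made 37% of its change in bond order at the transition state of the substituted carbon at oxygen path, and O8-C9 has made 26% of its change in bond order. As for the place of these saddle points along their paths, the transition state is early in both paths.

The energies come next, and the level is ωB97M-V/def2-TZVP//B3LYP-D3(BJ)/def2-SVP in the gas phase and the energies are given in electronic energy, unless something else is named; a barrier is counted from the separated molecules. Setting the two paths side by side, going from the substituted carbon at carbon path to the substituted carbon at oxygen path lowers the barrier in electronic energy above the separated molecules at ωB97M-V/def2-TZVP//B3LYP-D3(BJ)/def2-SVP in the gas phase by 2.9 kcal/mol, from 16.9 kcal/mol to 14.0 kcal/mol. The substituted carbon at oxygen path is favoured over the substituted carbon at carbon path, of the paths computed.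

The charges give the next comparison. At the methylene end of the reacting molecule, the charge on C7 at the transition state of the substituted carbon at carbon path, -0.19 e, and that at the transition state of the substituted carbon at oxygen path, -0.18 e, are about the same. At its other end, the charge on O8 at the transition state of the substituted carbon at oxygen path, -0.46 e, is more negative than that at the transition state of the substituted carbon at carbon path, -0.43 e. Across the alkyne, the calculation has C9 with a charge of -0.07 e at the transition state of the substituted carbon at carbon path and C3 with a charge of -0.17 e. For the rival pairing, the alkyne shows C3 with a charge of -0.27 e at the transition state of the substituted carbon at oxygen path and C9 with a charge of 0.03 e.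

The two ring products stand apart as well: the reaction energy in electronic energy between the separate, relaxed molecules of the two sides at ωB97M-V/def2-TZVP//B3LYP-D3(BJ)/def2-SVP in the gas phase on the substituted carbon at oxygen path, -52.0 kcal/mol, is lower than that on the substituted carbon at carbon path, -48.4 kcal/mol. One comparison of barriers remains, and the barrier in electronic energy above the separated molecules at B3LYP-D3(BJ)/def2-SVP in the gas phase on the substituted carbon at carbon path, 12.1 kcal/mol, is higher than that on the substituted carbon at oxygen path, 9.3 kcal/mol.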